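`C[c:7]1[cH:1][cH:8]c(=O)o[cH:4]1.CS[C:9]#[C:5]C>>CS[C:9]1=[C:5](C)[C@H:8]2C(=O)O[C@@H:4]1[C:7](C)=[CH:1]2`

`CO[c:7]1[cH:1][cH:8]c(=O)o[cH:4]1.CS[C:9]#[C:5]C>>CO[C:7]1=[CH:1][C@H:8]2C(=O)O[C@@H:4]1[C:9](SC)=[C:5]2C`

The two reactions drawn here belong to one class: read from left to right, each is a Diels-Alder reaction of a 2-pyrone with an alkyne.

What stays put in both the methyl member and the methoxy member: the alkyne, with a methylthio group on C9 and a methyl group on C5, and the pyrone skeleton, a six-membered ring holding one ring oxygen and a lactone carbonyl. In the pyrone, C8 is bonded to the carbonyl carbon and C4 to the ring oxygen. C8, C1, C7 and C4 make up the diene, with C8 and C4 as its ends. Two bonds form, C8-C5 and C4-C9, and no bond breaks as drawn. C5-C9 goes from triple to double. C1-C7 rises to a double bond. C8-C1 drops to a single bond, and so does C7-C4. The one change is the group on C7: a methyl group in the methyl member, a methoxy group in the methoxy member. C7 gets no new bond itself; it sits next to C4, which does. Each product is a bicycle with bridgeheads C8 and C4, joined by three bridges: the C5-C9 alkene, the C1-C7 alkene, and the lactone unit of carbonyl carbon and ring oxygen. The varied group stays on C7, now an alkene carbon.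

The barriers are told at B3LYP-D3(BJ)/def2-SVP, in the gas phase, all of them; the zero of both barriers is the separated molecules; at 1.0 kcal/mol or less a gap counts as too close to call; both kinds of energy are asked on one set of geometries, optimised at B3LYP-D3(BJ)/def2-SVP, with the harmonic frequencies from there; to get the zero-point-corrected energy, the harmonic vibrations' zero-point energy is added to the electronic energy.

In electronic energy the calculation gives 16.9 kcal/mol for the methyl member and 15.7 kcal/mol for the methoxy member; the gap is 1.2 kcal/mol, and the lower barrier is the methoxy member's.

In the zero-point-corrected energy, the methyl member has a barrier of 17.8 kcal/mol and the methoxy member one of 16.7 kcal/mol; between the two lies a gap of 1.1 kcal/mol, the methoxy member being the lower.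

Going from electronic energy to the zero-point-corrected energy, the barrier of the methyl member moves by +0.9 kcal/mol, that of the methoxy member by +1.0 kcal/mol; the gap, the methoxy member's barrier less the methyl member's, goes from -1.2 kcal/mol to -1.1 kcal/mol: a move of 0.1 kcal/mol.

Taking the counted pairs of the class together, 533 pairs of 315 reactions, a gap moves by 0.2 kcal/mol in the median where a barrier moves by 0.7 kcal/mol (sizes alone), and by 0.3 kcal/mol or less in eight pairs of ten; of the 344 pairs whose gap is called in electronic energy, the order is kept in the zero-point-corrected energy by 336, turned round by none and too close to call for 8; this pair is among those counted.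

If a further pair of this class is in question, the gap in electronic energy carries over to the zero-point-corrected energy as it is, within 0.3 kcal/mol in eight cases of ten; a barrier by itself moves by 0.7 kcal/mol in the median, at least twice as far as a gap (0.2 kcal/mol); the 0.3 kcal/mol comes from the spread of the gaps' moves and holds nothing of the error of the harmonic treatment.

Here the gap moves by 0.1 kcal/mol and so lies within the 0.3 kcal/mol that eight of ten keep; and the order stands: the lower barrier is the methoxy member's in electronic energy and in the zero-point-corrected energy.

How often such an estimate holds was counted on some computed cases of the class; for further cases it may hold less often.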